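What exactly happens, bond by bond, when this azide meets this alkene?

Good question, and we can take it slowly, starting from the drawing alone: `COC[N:2]=[N+:4]=[N-:1].CC[CH:6]=[C:7](C)C>>CC[C@H:6]1[N:1]=[N:4][N:2](COC)[C:7]1(C)C`. Read the azide on its own, `COC[N:2]=[N+:4]=[N-:1]`. Its three nitrogens form a chain that runs N2, N4, N1. N2 sits at one end of that chain and carries the methoxymethyl group, a methylene joined through oxygen to a methyl. N4 stands in the middle with the positive formal charge, and N1 stands at the open end with the negative formal charge. Now the alkene, `CC[CH:6]=[C:7](C)C`. Its double bond joins C6 and C7. C6 carries an ethyl group and one hydrogen. C7 carries two methyl groups and no hydrogen. So the two ends of the double bond are unlike, and the two ends of the azide chain are unlike as well.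

As drawn, from left to right, this step is a 1,3-dipolar cycloaddition of an azide to an alkene.

Compare the two sides of the drawing, with the product on its own: `CC[C@H:6]1[N:1]=[N:4][N:2](COC)[C:7]1(C)C`. Two bonds form, N2-C7 and N1-C6. N2 is now joined to C7, the carbon with the two methyl groups, and N1 to C6, the carbon with the ethyl group. These two bonds close a ring of five atoms: N1, N4, N2, C7 and C6. N2-N4 drops to a single bond, and C7-C6 drops to a single bond. The methoxymethyl group stays on N2 in the product.

To follow all this along the path, you need two conventions for the numbers. Bond orders are Wiberg bond orders in the IAO basis. The level is B3LYP-D3(BJ)/def2-SVP in the gas phase, the energies are given in electronic energy and a barrier is counted from the complex of the two partners, unless something else is named.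

With those in hand, look at the atoms N2, C7, N1 and C6: at 26% of the stretch of the path in which the bonds change, the electronic energy at B3LYP-D3(BJ)/def2-SVP in the gas phase is 18.3 kcal/mol above the complex of the two partners, with N2-C7 at 2.35 Å (bond order 0.15), N1-C6 at 2.32 Å (0.20).

Now to the top of the climb. How high is the barrier? The calculation finds a barrier that comes to 19.7 kcal/mol above the complex of the two partners, in electronic energy at B3LYP-D3(BJ)/def2-SVP in the gas phase. Next to it stands a barrier that comes to 24.5 kcal/mol above the complex of the two partners, in electronic energy at ωB97M-V/def2-TZVP//B3LYP-D3(BJ)/def2-SVP in the gas phase.

Where does the transition state lie? 39% of the stretch of the path in which the bonds change lies before the transition state. And what do N2, C7, N1 and C6 look like there? At 39% of the stretch of the path in which the bonds change, the electronic energy at B3LYP-D3(BJ)/def2-SVP in the gas phase is 19.7 kcal/mol above the complex of the two partners, with N2-C7 at 2.23 Å (bond order 0.26), N1-C6 at 2.16 Å (0.35). How far have the two forming bonds come there? At the transition state the two forming bonds stand, on average, at 32% of their change in bond order; under 40% counts as early and over 60% as late, so it is early; the per cent of the stretch measures something else, the place on the way. Along the path the bonds change in one stage.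

Stay with N2, C7, N1 and C6 on the other side of the transition state: at 99% of the stretch of the path in which the bonds change, the electronic energy at B3LYP-D3(BJ)/def2-SVP in the gas phase is 15.8 kcal/mol below the complex of the two partners, with N2-C7 at 1.63 Å (bond order 0.86), N1-C6 at 1.54 Å (0.95).

The point at 99% of that stretch is not the path's end: its energy stands 8.8 kcal/mol above the minimum at the product end of the path. The calculation gives a reaction energy of -24.6 kcal/mol between the minima at the two ends of the path, in electronic energy at B3LYP-D3(BJ)/def2-SVP in the gas phase.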